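In `Fc1ccc([C:5]#[N+:9][CH2-:4])cc1.CC(=O)[C:6]#[CH:3]>>CC(=O)[C:6]1=[CH:3][CH2:4][N:9]=[C:5]1c1ccc(F)cc1`, C5 carries a para-fluorophenyl ring and is triply bonded to N9 as drawn. N9 bears a formal positive charge and is also bonded to the methylene carbon C4, which bears a formal negative charge and two hydrogens. These three atoms make up a chain with carbon at both ends, the aryl-bearing C5 at one and C4 at the other. In the alkyne, C6 carries the acetyl group, so the carbonyl carbon stands directly on the triple bond, while C3 is the terminal carbon with its one hydrogen. The chain thus offers two carbon ends and the alkyne offers two carbons, and the product shows how they pair: C5 is bonded to C6, and C4 is bonded to C3. Two bonds form, C5-C6 and C4-C3, in the same step, and these close a ring. The ring of the product has five atoms, which read in sequence C5, C6, C3, C4 and N9. C6-C3, a triple bond in the alkyne, is a double bond in this ring, and it keeps the acetyl group on C6 and the hydrogen on C3. C4 is now a ring methylene carbon between N9 and C3. The ring's second double bond joins nitrogen to the aryl-bearing carbon, and the product as drawn has no formal charges. The aryl ring and the acetyl group thus stand on neighbouring ring atoms, C5 and C6, and no bond within either group changes. How high is the barrier to this ring closure?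

Energies are electronic, at B3LYP-D3(BJ)/def2-SVP; the barrier is counted from the complex of the two partners; each number in a solvent rests on single points at the gas-phase geometries and is set against the gas phase; 0.5 kcal/mol or less counts as about the same. The calculation gives a barrier of 3.8 kcal/mol in the gas phase. In the conductor-like model acetonitrile lowers the barrier by 0.9 kcal/mol and toluene lowers it by 0.4 kcal/mol: the second counts as about the same as in the gas phase. In SMD acetonitrile lowers the barrier by 0.8 kcal/mol and toluene lowers it by 0.3 kcal/mol: the second counts as about the same as in the gas phase. For each solvent the two continuum models, the conductor-like one and SMD, give barriers within 0.5 kcal/mol of each other. The charges are IAO charges. The labelled atoms are C5, the aryl-bearing carbon; N9, the nitrogen; C4, the methylene carbon; C6, the acetyl-bearing alkyne carbon; and C3, the terminal alkyne carbon: C5-C6 and C4-C3 form, and C6-C3 drops to a double bond. At the transition state the labelled atoms bear about as much charge, signs aside, as at the reactant end of the path. In every 100 steps computed alike whose labelled atoms bear about as much charge, signs aside, at the transition state, acetonitrile in the conductor-like model lowers the barrier in 48, raises it in 17 and leaves it about the same in 35: this step belongs to the 48 with the lower barrier; in SMD acetonitrile lowers this step's barrier.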